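Student: What happens, atom by atom, when these two molecules react?

Tutor: Let us start at the reactant end of the path and read the structures as drawn, one partner at a time. The first partner is `c1cncc([C:3]#[CH:2])c1`. It is a six-membered ring with one ring nitrogen, and the ring carries an alkyne: C3 is the alkyne carbon bound to the ring, and C2 is the terminal alkyne carbon, which has one hydrogen of its own. C2 and C3 are joined by a triple bond here. The second partner is `C[S:1][OH:6]`. Its sulfur, S1, carries a methyl group and O6, and O6 carries the hydrogen H6.

Now take the whole change as drawn: `c1cncc([C:3]#[CH:2])c1.C[S:1][OH:6]>>C[S@:1]([C:3](c1cccnc1)=[CH2:2])=[O:6]`. Reading from left to right, H6 has moved from O6 to C2, and S1 has become bonded to C3. Two bonds form and one breaks: C2-H6 forms, C3-S1 forms and O6-H6 breaks. On the right, C2 and C3 are joined by a double bond, C2 is a methylene end with two hydrogens, and C3 carries the ring and S1. S1 keeps its methyl group and stays bonded to O6, now drawn with a double bond. As drawn, from left to right, this step is a syn addition of a sulfenic acid to an alkyne over five centres, giving the vinyl sulfoxide.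

Let us follow the path, and two conventions come in here. For the energies, the level is B3LYP-D3(BJ)/def2-SVP in the gas phase, the energies are given in electronic energy and a barrier is counted from the complex of the two partners, unless something else is named. For the bonds, the bond orders are of Wiberg's kind, in the IAO basis.

Keep your eye on C2-H6, C3-S1 and O6-H6. In the calculation, once 24% of the stretch of the path in which the bonds change lies behind, the electronic energy at B3LYP-D3(BJ)/def2-SVP in the gas phase has come to 10.3 kcal/mol above the complex of the two partners; C2-H6 measures 1.78 Å (bond order 0.11), C3-S1 measures 2.64 Å (0.12), O6-H6 measures 1.00 Å (0.76).

Where does the transition state lie? 51% of the stretch of the path in which the bonds change lies before the transition state. The climb to that saddle point, as computed, is a 15.3 kcal/mol barrier above the complex of the two partners, in electronic energy at B3LYP-D3(BJ)/def2-SVP in the gas phase. Beside it stands a 19.1 kcal/mol barrier above the complex of the two partners, in electronic energy at ωB97M-V/def2-TZVP//B3LYP-D3(BJ)/def2-SVP in the gas phase.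

How far have the three bonds changed at that saddle point? At the transition state the three forming and breaking bonds stand, on average, at 39% of their change in bond order; under 40% counts as early and over 60% as late, so it is early; the per cent of the stretch measures something else, the place on the way.

Do O6-H6 and C2-H6 change together or one after the other? Along the path O6-H6 and C2-H6 change together. Along the path the bonds change in one stage. H6 is the atom that these two bonds share. At the transition state, O6-H6 and C2-H6 are about equally far along.

Now go past the transition state and return to C2-H6, C3-S1 and O6-H6. The computed path has it that once 96% of the stretch of the path in which the bonds change lies behind, the electronic energy at B3LYP-D3(BJ)/def2-SVP in the gas phase has come to 10.6 kcal/mol below the complex of the two partners; C2-H6 measures 1.10 Å (bond order 0.89), C3-S1 measures 2.02 Å (0.73), O6-H6 measures 1.96 Å (0.05). The path goes on beyond the point at 96% of that stretch: the energy there is still 6.9 kcal/mol above the minimum at the product end of the path. The calculation gives a -17.5 kcal/mol reaction energy between the minima at the two ends of the path, in electronic energy at B3LYP-D3(BJ)/def2-SVP in the gas phase. The def2-SVP basis is too small for the bonds of oxidised sulfur. B3LYP-D3(BJ)/def2-SVP puts this step's reaction energy too high: on the same geometries ωB97M-V/def2-TZVP gives -24.5 kcal/mol.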